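`C/[CH:1]=[S+:4]/[O-:3].CO[C:7]#[CH:6]`

The ring of five reacting atoms in which the bonds change at the saddle point runs from C1 through S4, O3, C7 and C6 back to C1, in the reaction `C/[CH:1]=[S+:4]/[O-:3].CO[C:7]#[CH:6]>>CO[C:7]1=[CH:6][C@H:1](C)[S:4][O:3]1`. As drawn, from left to right, this step is a 1,3-dipolar cycloaddition of a sulfine (a thiocarbonyl oxide) to an alkyne.

One molecule is the sulfine `C/[CH:1]=[S+:4]/[O-:3]`. Its carbon, C1, bears a methyl group and one hydrogen and stands in a double bond to S4. S4 bears O3 through a single bond, and the drawing places a formal positive charge on S4 and a formal negative charge on O3. C1 and O3 are the two ends of this three-atom unit, with S4 between them.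

The other molecule is the terminal alkyne `[CH:6]#[C:7]OC`. C7 bears a methoxy group, C6 bears one hydrogen, and C6-C7 is a triple bond.

Two bonds form between the molecules. C1-C6 joins the sulfine carbon to the alkyne carbon that bears the hydrogen, and O3-C7 joins the sulfine oxygen to the alkyne carbon that bears the methoxy group. C1-S4 drops to a single bond, and C6-C7 drops to a double bond. S4-O3 is drawn as a single bond in reactant and product alike.

What is new in the product `CO[C:7]1=[CH:6][C@H:1](C)[S:4][O:3]1` is a ring closed by C1-C6 and O3-C7, and the formal charges are absent from it. C1 now bears its methyl group, its hydrogen, S4 and C6, and is drawn with a defined configuration. S4 is bonded to C1 and O3 alone, and O3 links S4 to C7. C7 keeps its methoxy group and now bears O3 as well, while C6 keeps its hydrogen and now bears C1.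

Counted from the separated molecules; in this class two molecules meet at the saddle point; all at B3LYP-D3(BJ)/def2-SVP, geometries and harmonic frequencies too, as ideal gases at 298.15 K and 1 atm each. Added here are the changes in zero-point energy and thermal enthalpy and the entropy term, which is minus the temperature times the change in entropy. 4.8 kcal/mol in electronic energy, 17.5 kcal/mol in free energy: a correction of +12.7 kcal/mol. Two molecules become one unit at the saddle point, so free motion turns into vibration: the entropy term alone comes to +12.2 kcal/mol. 615 reactions of the class are counted: their median correction is +13.8 kcal/mol, and four of five run from +12.6 kcal/mol to +15.3 kcal/mol; here it lies inside that range. For a further reaction of the class: its electronic barrier plus 13.8 kcal/mol, margin 1.5 kcal/mol: enough in at least four of five counted reactions. 4.8 kcal/mol plus 13.8 kcal/mol makes 18.6 kcal/mol; computed: 17.5 kcal/mol; the gap, 1.1 kcal/mol, lies inside the margin. This step's electronic barrier is better taken from ωB97M-V/def2-TZVP, which on the same geometries gives 17.1 kcal/mol.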